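`C[C:1]#[C:3]C.Fc1c(F)c(F)c([S:5][OH:9])c(F)c1F>>C/[CH:1]=[C:3](\C)[S@:5](c1c(F)c(F)c(F)c(F)c1F)=[O:9]`

`C[C:1]#[C:3]C.c1coc([S:5][OH:9])c1>>C/[CH:1]=[C:3](\C)[S@@:5](c1ccco1)=[O:9]`

Read from left to right, both reactions drawn here are of one class: each is a syn addition of a sulfenic acid to an alkyne over five centres, giving the vinyl sulfoxide.

The single change between the two structures is the ring on sulfur: the pentafluorophenyl member carries a pentafluorophenyl group on S5, and the 2-furyl member carries a 2-furyl group there. The pentafluorophenyl group is a six-membered carbon ring with fluorine on all five carbons that do not bear sulfur. The 2-furyl group is a five-membered ring of four carbons and one oxygen, joined to S5 through the carbon next to the ring oxygen. In each sulfenic acid, S5 is bonded to that ring and to O9, and O9 bears H9. The partner in both reactions is an alkyne with a methyl group on each of the triple-bond carbons C1 and C3. In both reactions two bonds form and one breaks: C1-H9 forms, C3-S5 forms and O9-H9 breaks, while the C1-C3 triple bond drops to a double bond and the S5-O9 single bond rises to a double bond. S5 is an atom that gains a bond, and the varied group stands directly on it; the bond from S5 to the ring is drawn alike on both sides. Each product is a vinyl sulfoxide: S5 keeps the ring, holds O9 as its sulfoxide oxygen and is bonded to C3, which also bears a methyl group, while C1 bears the former H9 and the other methyl group.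

Every barrier below is an electronic energy in the gas phase; at 1.0 kcal/mol or less a gap counts as too close to call; either member's barrier starts from the separated molecules; each structure is the one optimised at B3LYP-D3(BJ)/def2-SVP, whatever the level of its energy. At B3LYP-D3(BJ)/def2-SVP, the pentafluorophenyl member has a barrier of 12.9 kcal/mol and the 2-furyl member one of 13.8 kcal/mol: the two lie 0.9 kcal/mol apart, too close to call. For the pentafluorophenyl member the barrier at B3LYP-D3(BJ)/def2-TZVP is 14.4 kcal/mol, for the 2-furyl member it is 16.2 kcal/mol; the gap is 1.8 kcal/mol, and the lower barrier is the pentafluorophenyl member's. From B3LYP-D3(BJ)/def2-SVP to B3LYP-D3(BJ)/def2-TZVP the pentafluorophenyl member's barrier moves by +1.5 kcal/mol and the 2-furyl member's by +2.4 kcal/mol; the 2-furyl member's barrier less the pentafluorophenyl member's makes a gap of +0.9 kcal/mol before the change and of +1.8 kcal/mol after, a move of 0.9 kcal/mol. Taking the counted pairs of the class together, 274 pairs of 197 reactions, a gap moves by 0.4 kcal/mol in the median where a barrier moves by 1.8 kcal/mol (sizes alone), and by 0.8 kcal/mol or less in eight pairs of ten; taken over the 119 pairs whose gap is called at B3LYP-D3(BJ)/def2-SVP: the same order at B3LYP-D3(BJ)/def2-TZVP in 102, the other order in none, too close to call in 17; this pair is one of those counted. When a further pair of the class is taken up, the estimate of the gap at B3LYP-D3(BJ)/def2-TZVP is the gap at B3LYP-D3(BJ)/def2-SVP, to within 0.8 kcal/mol in eight cases of ten; against a gap's 0.4 kcal/mol, a barrier's own median move is 1.8 kcal/mol: twice as much or more; how true either level is lies outside these numbers. With 0.9 kcal/mol, the move of this pair's gap lies beyond the allowance of 0.8 kcal/mol; the order of the two is too close to call at B3LYP-D3(BJ)/def2-SVP and called at B3LYP-D3(BJ)/def2-TZVP, with the pentafluorophenyl member the lower.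

How often such an estimate holds was counted on some computed cases of the class; for further cases it may hold less often.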